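`NC(=[NH2+])[N:1]1[CH-:9][C@H:3]1O`

One bond has to break here, C3-N1, and nothing new has to be made between atoms that were apart. The starting material is `NC(=[NH2+])[N:1]1[CH-:9][C@H:3]1O`. It is a ring of three atoms, N1, C9 and C3. N1 carries the amidinium group, C9 is drawn as a carbanion with one hydrogen, and C3 bears the hydroxyl group. The product is `NC(N)=[N:1]/[CH:9]=[CH:3]\O`, an open chain in which N1 is still attached to C9 and C9 to C3, while N1 and C3 are no longer joined. In the drawings C3-C9 rises to a double bond, and C9-N1 stays a single bond on both sides. The formal charges of the starting material are gone in the product as drawn: the positive charge on the amidinium group and the negative charge on C9 have both vanished, and N1 now holds a double bond to the amidine carbon, whose double bond to a terminal nitrogen has dropped to a single bond.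

That leaves a handful of practical questions. How long is C3-N1 at the points along the way, and how much bonding is left in it? Where along the path does the saddle point sit? How high is the climb? Does the ring open in one sweep or in parts?

Two conventions come before any figure. For the bonding, by bond order is meant the Wiberg bond order in the IAO basis. For the energies, unless something else is named, an energy here is an electronic energy at B3LYP-D3(BJ)/def2-SVP in the gas phase, and a barrier is counted from the minimum at the reactant end of the path.

The place to look is the ring bond between the nitrogen and the carbon that carries the hydroxyl group. The computed path shows that at 25% of the stretch of the path in which the bonds change the electronic energy at B3LYP-D3(BJ)/def2-SVP in the gas phase is 3.2 kcal/mol above the minimum at the reactant end of the path, with C3-N1 at 1.48 Å (bond order 0.83).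

Next comes the top of the hill, still with an eye on the same bond. According to the calculation, the transition state lies at 78% of the stretch of the path in which the bonds change. On how the bond has changed there, C3-N1 reaches half of its change at 77% of that stretch. As for its character, judged by how far the bond changes have come, the transition state is central.

The reacting atoms at the saddle point form a ring of three atoms, the very ring that is being opened. What does the crossing cost? The path's own level returns a 9.5 kcal/mol barrier in electronic energy above the minimum at the reactant end of the path at B3LYP-D3(BJ)/def2-SVP in the gas phase. A single-point energy on the same geometries yields an 11.3 kcal/mol barrier in electronic energy above the minimum at the reactant end of the path at ωB97M-V/def2-TZVP//B3LYP-D3(BJ)/def2-SVP in the gas phase.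

On the question of one sweep or parts, the path runs in two stages through a single transition state, with no minimum between them.

What remains is the product side. The thing to check there is whether N1 and C3 still hold on to each other and where the energy stands against the starting ring. Close to the end of the opening, at 97% of the stretch of the path in which the bonds change the electronic energy at B3LYP-D3(BJ)/def2-SVP in the gas phase is 4.9 kcal/mol below the minimum at the reactant end of the path, with C3-N1 at 2.04 Å (bond order 0.10).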